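Exam question: for the step `CO[C:1]1=[N:2][C@H:6](c2cccc(C#N)c2)[CH2:9]1>>CO[C:1](/[N:2]=[CH:6]/c1cccc(C#N)c1)=[CH2:9]`, what happens to the bonds along the path from the reactant end to the product end, how high is the barrier, and where does the transition state lie?

The answer starts from the structures. The reactant `CO[C:1]1=[N:2][C@H:6](c2cccc(C#N)c2)[CH2:9]1` holds a four-membered ring. In that ring, C1 carries the methoxy group and is doubly bonded to N2. N2 bears no substituent and is singly bonded to C6. C6 carries one hydrogen and an aryl ring and is a stereocentre as drawn; on the aryl ring, a cyano group stands meta to C6. C9 is a methylene group that links C6 to C1.

The product `[CH2:9]=[C:1](/[N:2]=[CH:6]/c1cccc(C#N)c1)OC` is an open chain. C1 keeps the methoxy group and carries C9 as a methylene end, N2 stands between C1 and C6, and C6 keeps its hydrogen and its aryl ring.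

Reading the two drawings against each other gives the bond changes. C9-C6 breaks. C9-C1 rises to a double bond. N2-C6 rises to a double bond. C1-N2 drops to a single bond.

The step drawn here, read from left to right, is a four-electron ring opening of a 1-azetine.

For the path itself, energies are given in electronic energy at B3LYP-D3(BJ)/def2-SVP in the gas phase, unless something else is named, and a barrier is counted from the minimum at the reactant end of the path. By bond order is meant the Wiberg bond order in the IAO basis, by charge the IAO charge.

How long is C9-C6, the bond that breaks, at a point on the way to the transition state? 23% into the stretch of the path in which the bonds change, the electronic energy at B3LYP-D3(BJ)/def2-SVP in the gas phase stands at 24.3 kcal/mol above the minimum at the reactant end of the path; C9-C6 is 1.97 Å long (bond order 0.77).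

How high is the barrier of this step? The calculation gives the step a barrier of 29.4 kcal/mol in electronic energy above the minimum at the reactant end of the path at B3LYP-D3(BJ)/def2-SVP in the gas phase. Beside it stands a barrier of 34.7 kcal/mol in electronic energy above the minimum at the reactant end of the path at ωB97M-V/def2-TZVP//B3LYP-D3(BJ)/def2-SVP in the gas phase.

Where does the transition state lie? The transition state comes at 42% of the stretch of the path in which the bonds change, and judged by how far the bond changes have come, the transition state is central.

How many stages does the path have? The path has a single stage.

At what point of the path is C9-C6 midway through its change? C9-C6 reaches half of its change at 43% of the stretch of the path in which the bonds change.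

C9 and C6 are the atoms to look at once more, on the far side of the transition state. 74% into the stretch of the path in which the bonds change, the electronic energy at B3LYP-D3(BJ)/def2-SVP in the gas phase stands at 20.1 kcal/mol above the minimum at the reactant end of the path; C9-C6 is 2.44 Å long (bond order 0.20).

The point at 74% of that stretch is not the path's end: its energy stands 20.7 kcal/mol above the minimum at the product end of the path. The step has a reaction energy of -0.6 kcal/mol in electronic energy between the minima at the two ends of the path at B3LYP-D3(BJ)/def2-SVP in the gas phase. B3LYP-D3(BJ)/def2-SVP puts this step's reaction energy too low: on the same geometries ωB97M-V/def2-TZVP gives +6.0 kcal/mol. In electronic energy the path therefore ends above its start, not below. A path's ends need not be the lowest conformers: between the lowest located minima of the two sides, ωB97M-V/def2-TZVP gives an electronic reaction energy of +1.8 kcal/mol.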